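I start with the drawing. The diene `[CH2:3]=[CH:7][C:6](=[CH2:1])CCC` carries a propyl chain on C6, an inner carbon of the four-carbon system. C7 has only a hydrogen. C1 and C3 are plain methylene ends. The other molecule, `[CH2:5]=[CH2:2]`, is C5 and C2 with nothing but hydrogens.

Next I fix the bonds. C3-C5 forms and C1-C2 forms. That ties the two molecules into the ring of `CCC[C:6]1=[CH:7][CH2:3][CH2:5][CH2:2][CH2:1]1`. C3-C7 drops to a single bond. C6-C1 drops to a single bond. C5-C2 drops to a single bond. C7-C6 rises to a double bond, and the propyl chain ends up on that ring alkene. At the saddle point the reacting atoms form a ring of six atoms.

How high is the climb, judged from the drawing alone? The forecaster reasoned that the propyl chain on an inner carbon should stay clear of the forming bonds. It reasoned that the chain should be only a weak donor, and that the bare two-carbon partner should bring no pull of its own. The barrier was expected to be close to that of the unsubstituted parent, and the chain should take off only a trifle.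

What of the energy released? The forecaster argued that trading two pi bonds for two sigma bonds should release a great deal. It thought that the lost conjugation of the diene should take some of that back, and that the alkyl group on the new alkene should return a bit.

Now I need numbers, and a convention comes with them: what follows is electronic energy at ωB97M-V/def2-TZVP on geometries from B3LYP-D3(BJ)/def2-SVP in the gas phase wherever nothing else is named, with each barrier counted from the separated molecules. For this saddle point the calculation gives a barrier in electronic energy above the separated molecules at ωB97M-V/def2-TZVP//B3LYP-D3(BJ)/def2-SVP in the gas phase that comes to 22.3 kcal/mol. On the height of the climb, the blind forecast of 23.5 kcal/mol for the barrier in electronic energy above the separated molecules at ωB97M-V/def2-TZVP//B3LYP-D3(BJ)/def2-SVP in the gas phase lies 1.2 kcal/mol over the calculated value and counts as a hit. The product side comes with a reaction energy of -48.2 kcal/mol in electronic energy between the separate, relaxed molecules of the two sides at ωB97M-V/def2-TZVP//B3LYP-D3(BJ)/def2-SVP in the gas phase. The blind forecast of -41.0 kcal/mol for the reaction energy in electronic energy between the separate, relaxed molecules of the two sides at ωB97M-V/def2-TZVP//B3LYP-D3(BJ)/def2-SVP in the gas phase lies 7.2 kcal/mol over the calculated value.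

Where do I count from? The two partners can meet in a complex ahead of the saddle point. From that zero I find a barrier in electronic energy above the complex of the two partners at ωB97M-V/def2-TZVP//B3LYP-D3(BJ)/def2-SVP in the gas phase that comes to 22.5 kcal/mol.

Next I keep the geometries and change the level. Side by side, the barrier in electronic energy above the separated molecules in the gas phase, always with the saddle point and the minima on both sides as optimised at B3LYP-D3(BJ)/def2-SVP, comes to 16.2 kcal/mol at B3LYP-D3(BJ)/def2-SVP, 15.7 kcal/mol at B3LYP-D3(BJ)/6-31G(d), 14.3 kcal/mol at PBE0-D3(BJ)/def2-SVP and 22.3 kcal/mol at ωB97M-V/def2-TZVP. Against the geometry's own level, going from B3LYP-D3(BJ)/def2-SVP to B3LYP-D3(BJ)/6-31G(d)//B3LYP-D3(BJ)/def2-SVP, in electronic energy in the gas phase, moves the barrier, counted from the separated molecules, by 0.5 kcal/mol, which counts as about the same. For the other functional, going from B3LYP-D3(BJ)/def2-SVP to PBE0-D3(BJ)/def2-SVP//B3LYP-D3(BJ)/def2-SVP, in electronic energy in the gas phase, lowers the barrier, counted from the separated molecules, by 2.0 kcal/mol.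

The medium is what remains. For toluene, going from the gas phase to the SMD (solvation model based on density) continuum model of toluene at B3LYP-D3(BJ)/def2-SVP, in electronic energy, moves the barrier, counted from the separated molecules, by 0.6 kcal/mol, which counts as about the same. For acetonitrile, going from the gas phase to the SMD (solvation model based on density) continuum model of acetonitrile at B3LYP-D3(BJ)/def2-SVP, in electronic energy, moves the barrier, counted from the separated molecules, by 0.4 kcal/mol, which counts as about the same.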